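`CC[C@@:6]1(CC#N)[CH2:7][C:4](=O)[O:8]1`

An ethyl group and a cyanomethyl group sit on C6 in the reaction `CC[C@@:6]1(CC#N)[CH2:7][C:4](=O)[O:8]1>>CC[C:6](CC#N)=[CH2:7].O=[C:4]=[O:8]`. As drawn, from left to right, this step is a loss of carbon dioxide from a beta-lactone ([2+2] cycloreversion to an alkene). The cyano group of the cyanomethyl arm stands one methylene away from C6. Beyond these two groups, C6 is bonded to the ring oxygen O8 and to the ring methylene C7, and it is the stereocentre of the reactant. C7 has the carbonyl carbon C4 as its other ring neighbour, and C4 carries the carbonyl oxygen and closes the ring through O8. The ring of the reactant `CC[C@@:6]1(CC#N)[CH2:7][C:4](=O)[O:8]1` has four members: three carbons and one oxygen. The product side holds two separate molecules. One is the alkene `[CH2:7]=[C:6](CC)CC#N`, in which C7 is a terminal methylene and C6 has three neighbours, with the stereocentre gone. The other is carbon dioxide, `O=[C:4]=[O:8]`, built from C4, O8 and the carbonyl oxygen. The bond C7-C4 breaks, and the bond C6-O8 breaks. C7-C6 rises to a double bond. O8-C4 rises to a double bond, which gives C4 two double bonds to oxygen. A reaction energy is the difference between the separate, relaxed molecules of the two sides; all energies are electronic energies in the gas phase; the two levels differ in how the energy is computed, not in the structures: the geometries are those of B3LYP-D3(BJ)/def2-SVP. The reaction energy of this step is -6.5 kcal/mol at B3LYP-D3(BJ)/def2-SVP, -12.3 kcal/mol at B3LYP-D3(BJ)/def2-TZVP: the reaction energy shifts by -5.8 kcal/mol. Among the 172 steps counted for this class, the median shift is -6.0 kcal/mol and eight of ten fall between -6.7 kcal/mol and -5.1 kcal/mol; this step, one of those counted, lies inside that span. Given a further step of the class, the reaction energy at B3LYP-D3(BJ)/def2-TZVP is estimated as the one at B3LYP-D3(BJ)/def2-SVP less 6.0 kcal/mol, give or take 0.9 kcal/mol, as far as that span reaches from the median; that margin is on the change of level alone. Applied to this step, the rule turns -6.5 kcal/mol into -12.5 kcal/mol (less 6.0 kcal/mol), against -12.3 kcal/mol at B3LYP-D3(BJ)/def2-TZVP; the difference, 0.2 kcal/mol, is inside the margin.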